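`C[S@@:3](=[O:6])[CH2:1][CH2:4]c1ccc(C#N)cc1`

H4-O6 forms, H4-C4 breaks and C1-S3 breaks, and you can read all three changes off the reaction as drawn: `C[S@@:3](=[O:6])[CH2:1][CH2:4]c1ccc(C#N)cc1>>C[S:3][OH:6].N#Cc1ccc([CH:4]=[CH2:1])cc1`. As drawn, from left to right, this step is a sulfoxide syn elimination.

What is the starting molecule? It is one neutral sulfoxide, `C[S@@:3](=[O:6])[CH2:1][CH2:4]c1ccc(C#N)cc1`. S3 carries three groups as drawn: a methyl group, O6 through a double bond, and the methylene carbon C1. The configuration at S3 is drawn as a defined one. C1 is bonded to a second methylene carbon, C4, and C4 is bonded to a six-membered benzene ring. That ring carries a cyano group para to the chain. Of the two hydrogens on C4, the one that moves is called H4.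

Where does H4 end up? H4-C4 breaks and H4-O6 forms, which places on O6 a hydrogen that started on C4. And what happens at the sulfur end of the chain? C1-S3 breaks, and this parts the sulfur group from the two-carbon chain. No second reactant enters on the left, and one molecule gives two on the right. The methyl group on S3, the benzene ring and the cyano group are drawn the same on both sides, and none of their bonds is among those that change.

What comes out? One product is `C[S:3][OH:6]`, a sulfenic acid, in which S3 bears the methyl group and O6, S3-O6 has dropped from a double to a single bond, and O6 now bears the former H4. The other is `[CH2:1]=[CH:4]c1ccc(C#N)cc1`, in which C4-C1 is a new double bond, C4 bears the ring and one hydrogen, and C1 bears two hydrogens.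

B3LYP-D3(BJ)/def2-SVP for energies, geometries and harmonic frequencies alike, an ideal gas at 298.15 K and 1 atm; in this class one molecule passes through the saddle point, and barriers count from the reactant at its lowest located minimum. A Gibbs free energy of activation adds to the electronic barrier the changes in zero-point energy, thermal enthalpy and, times minus the temperature, entropy. A correction of -4.2 kcal/mol leads from 22.6 kcal/mol in electronic energy to 18.4 kcal/mol in free energy. By itself the entropy term is -0.1 kcal/mol: on one molecule's way to the saddle point, translation and nearly all rotation stay as they were. Four in five of 66 counted reactions of the class show a correction from -4.8 kcal/mol to -3.1 kcal/mol, median -4.0 kcal/mol; here it lies inside that range. For a further reaction of the class: its electronic barrier less 4.0 kcal/mol, margin 0.9 kcal/mol: enough in at least four of five counted reactions. What the median correction gives here, 18.6 kcal/mol, misses the computed 18.4 kcal/mol by 0.2 kcal/mol: inside the margin. On the same geometries the more reliable ωB97M-V/def2-TZVP gives this step an electronic barrier of 33.1 kcal/mol.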